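I start with what is drawn: `CC/[CH:1]=[N+:5](/C)[O-:6].CN(C)[CH:9]=[CH2:4]>>CC[C@@H:1]1[N:5](C)[O:6][C@@H:9](N(C)C)[CH2:4]1`. C1 carries an ethyl group and a hydrogen, and it is double-bonded to N5. N5 carries a methyl group and O6. The formal charges sit on those two atoms: plus on N5, minus on O6. On the other molecule, C9 carries the dimethylamino group. C4 is a bare methylene end. Which bonds must form? C1-C4 forms. O6-C9 forms. C1-N5 drops to a single bond. C4-C9 drops to a single bond. The product holds a five-membered ring. I commit to that reading.

The step drawn here, read from left to right, is a 1,3-dipolar cycloaddition of a nitrone to an alkene.

Here is how a forecaster would read these structures. The forecaster reasoned that the dimethylamino group would push density onto C4. It reasoned that C4 would attack C1 as the electrophilic end of the dipole. It argued that the nitrogen next to C9 would stabilise the positive charge building on that carbon. That match was expected to lower the barrier noticeably. On the energy of the whole step, the forecaster reasoned that two pi bonds would be traded for two sigma bonds. It expected the lost conjugation of the nitrogen lone pair to offset some of that gain. It expected eclipsing in the new ring to cost something too. It thought the oxygen and nitrogen on C9 would stabilise the product. It expected a downhill step overall.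

Now I need a number, and a convention for it. The setting, unless another is named: electronic energy, ωB97M-V/def2-TZVP//B3LYP-D3(BJ)/def2-SVP, the gas phase, with a barrier measured from the separated molecules.

How high is the pass? For this saddle point the calculation gives a 14.0 kcal/mol barrier above the separated molecules, in electronic energy at ωB97M-V/def2-TZVP//B3LYP-D3(BJ)/def2-SVP in the gas phase.

The blind forecast of 13.0 kcal/mol for the barrier in electronic energy above the separated molecules at ωB97M-V/def2-TZVP//B3LYP-D3(BJ)/def2-SVP in the gas phase came out 1.0 kcal/mol too low, which counts as a hit.

I keep the geometries fixed and change the level. The barrier in electronic energy above the separated molecules in the gas phase, always with the saddle point and the minima on both sides as optimised at B3LYP-D3(BJ)/def2-SVP, comes to 7.2 kcal/mol at B3LYP-D3(BJ)/def2-SVP, 15.0 kcal/mol at B3LYP/6-31G(d), 13.1 kcal/mol at M06-2X/6-311+G(d,p), 14.6 kcal/mol at ωB97X-D/def2-TZVP and 14.0 kcal/mol at ωB97M-V/def2-TZVP.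

Now each shift, one at a time. In electronic energy in the gas phase, the change from B3LYP-D3(BJ)/def2-SVP to B3LYP/6-31G(d)//B3LYP-D3(BJ)/def2-SVP raises the barrier, counted from the separated molecules, by 7.8 kcal/mol. Next, in electronic energy in the gas phase, the change from B3LYP-D3(BJ)/def2-SVP to ωB97X-D/def2-TZVP//B3LYP-D3(BJ)/def2-SVP raises the barrier, counted from the separated molecules, by 7.4 kcal/mol. Then, in electronic energy in the gas phase, the change from B3LYP-D3(BJ)/def2-SVP to M06-2X/6-311+G(d,p)//B3LYP-D3(BJ)/def2-SVP raises the barrier, counted from the separated molecules, by 5.9 kcal/mol.

Solvent comes last. I take the four continuum media in turn. The barrier, counted from the separated molecules, rises by 1.6 kcal/mol on the way from the gas phase into a conductor-like polarizable continuum model of toluene, at B3LYP-D3(BJ)/def2-SVP, in electronic energy. Next, the barrier, counted from the separated molecules, rises by 2.4 kcal/mol on the way from the gas phase into the SMD (solvation model based on density) continuum model of toluene, at B3LYP-D3(BJ)/def2-SVP, in electronic energy. Then, the barrier, counted from the separated molecules, rises by 2.8 kcal/mol on the way from the gas phase into a conductor-like polarizable continuum model of acetonitrile, at B3LYP-D3(BJ)/def2-SVP, in electronic energy. Finally, the barrier, counted from the separated molecules, rises by 3.4 kcal/mol on the way from the gas phase into the SMD (solvation model based on density) continuum model of acetonitrile, at B3LYP-D3(BJ)/def2-SVP, in electronic energy.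

Where does the step lead? The path has a -18.0 kcal/mol reaction energy between the minima at the two ends of the path, in electronic energy at B3LYP-D3(BJ)/def2-SVP in the gas phase. The same path has a -24.7 kcal/mol reaction energy between the minima at the two ends of the path, in electronic energy at ωB97M-V/def2-TZVP//B3LYP-D3(BJ)/def2-SVP in the gas phase. The step has a -31.4 kcal/mol reaction energy between the separate, relaxed molecules of the two sides, in electronic energy at ωB97M-V/def2-TZVP//B3LYP-D3(BJ)/def2-SVP in the gas phase.

The blind forecast of -26.0 kcal/mol for the reaction energy in electronic energy between the separate, relaxed molecules of the two sides at ωB97M-V/def2-TZVP//B3LYP-D3(BJ)/def2-SVP in the gas phase came out 5.4 kcal/mol too high.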